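In `C=C[N:5]=[N+:8]=[N-:4]` a vinyl group sits on N5, the substituted nitrogen of the azide. The chain runs on through N8, which bears the formal positive charge, to the unsubstituted terminal N4, which bears the formal negative charge. In `CC(=O)OC[C:7]1=[CH:1]CCC1` the double bond joins C7 and C1, and both of these carbons belong to a five-membered carbocycle. C7 carries the acetoxymethyl group as well as its ring bonds, while C1 carries a hydrogen. The ester oxygen stands one methylene away from C7.

These partners can meet in two orientations, and each forms two new bonds. One orientation, drawn as `C=C[N:5]=[N+:8]=[N-:4].CC(=O)OC[C:7]1=[CH:1]CCC1>>C=C[N:5]1[N:8]=[N:4][C@@:7]2(COC(C)=O)CCC[C@@H:1]12`, forms N5-C1 and N4-C7 and places the acetoxymethyl-bearing carbon at the terminal nitrogen. The other, drawn as `C=C[N:5]=[N+:8]=[N-:4].CC(=O)OC[C:7]1=[CH:1]CCC1>>C=C[N:5]1[N:8]=[N:4][C@@H:1]2CCC[C@:7]12COC(C)=O`, forms N5-C7 and N4-C1 and places that carbon at the substituted nitrogen. On either path C1-C7 drops to a single bond, as does N5-N8, and a new five-membered ring of N5, N8, N4, C1 and C7 closes onto the carbocycle.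

From these structures the forecaster reasoned that the alkene would be polarised. The forecaster thought that C1 would be the nucleophilic end and that C7 would best carry developing positive character. It argued that the electrophilic terminal N4 should bond to C1 and that N5 should go to C7. The forecaster judged that the approach of C7 to the vinyl-bearing N5 would exact only a moderate price. It reasoned that the vinyl group would be flat and small and that the acetoxymethyl arm could rotate away. The forecaster expected that the path with the acetoxymethyl-bearing carbon at the substituted nitrogen would have the lower barrier.

What follows is electronic energy at ωB97M-V/def2-TZVP on geometries from B3LYP-D3(BJ)/def2-SVP in the gas phase, with each barrier counted from the separated molecules, wherever nothing else is named. The blind forecast that the acetoxymethyl-bearing carbon at substituted nitrogen path would have the lower barrier does not hold: the barrier in electronic energy above the separated molecules at ωB97M-V/def2-TZVP//B3LYP-D3(BJ)/def2-SVP in the gas phase on the acetoxymethyl-bearing carbon at substituted nitrogen path, 17.2 kcal/mol, and that on the acetoxymethyl-bearing carbon at terminal nitrogen path, 17.0 kcal/mol, are about the same.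

What do the two saddle points look like? In each path the reacting atoms form a ring of five atoms at the transition state. The bond orders are of Wiberg's kind, in the IAO basis, at B3LYP-D3(BJ)/def2-SVP. Where N5 meets C1 and N4 meets C7, N5-C1 at the transition state of the acetoxymethyl-bearing carbon at terminal nitrogen path, 2.22 Å, and N4-C7, 2.19 Å, are about the same. Where N5 meets C7 and N4 meets C1, N4-C1 at the transition state of the acetoxymethyl-bearing carbon at substituted nitrogen path, 2.12 Å, is shorter than N5-C7, 2.23 Å. As for the progress of the new bonds, the mean share of their change in bond order that the two forming bonds have made at the transition state of the acetoxymethyl-bearing carbon at substituted nitrogen path, 32%, and that at the transition state of the acetoxymethyl-bearing carbon at terminal nitrogen path, 31%, are about the same. The transition state is early in both paths. The balance between the two new bonds comes next: the synchronicity at the transition state of the acetoxymethyl-bearing carbon at terminal nitrogen path, 0.95, is larger than that at the transition state of the acetoxymethyl-bearing carbon at substituted nitrogen path, 0.87.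

The two barriers can now be set beside each other. The barrier in electronic energy above the separated molecules at ωB97M-V/def2-TZVP//B3LYP-D3(BJ)/def2-SVP in the gas phase of the acetoxymethyl-bearing carbon at terminal nitrogen path and that of the acetoxymethyl-bearing carbon at substituted nitrogen path lie 0.2 kcal/mol apart, which counts as about the same. The acetoxymethyl-bearing carbon at terminal nitrogen path and the acetoxymethyl-bearing carbon at substituted nitrogen path lie too close to name a winner.

The two products differ in one point as drawn: the quaternary carbon C7 is bonded to N4 in one and to N5 in the other. For these products, the reaction energy in electronic energy between the separate, relaxed molecules of the two sides at ωB97M-V/def2-TZVP//B3LYP-D3(BJ)/def2-SVP in the gas phase on the acetoxymethyl-bearing carbon at terminal nitrogen path, -39.0 kcal/mol, is lower than that on the acetoxymethyl-bearing carbon at substituted nitrogen path, -36.3 kcal/mol. One further pair of barriers remains. The barrier in electronic energy above the separated molecules at B3LYP-D3(BJ)/def2-SVP in the gas phase on the acetoxymethyl-bearing carbon at substituted nitrogen path, 10.4 kcal/mol, and that on the acetoxymethyl-bearing carbon at terminal nitrogen path, 9.8 kcal/mol, are about the same.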